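Only one group differs between the two alkynes: the propanoyl group of `C#CC(C)(C)C(=O)CC` gives way to the trifluoromethoxy group of `C#CC(C)(C)OC(F)(F)F`. Both react with the same partner, `CSO`, and the step as drawn for the propanoyl member is `CCC(=O)C(C)(C)[C:1]#[CH:8].C[S:7][OH:9]>>CCC(=O)C(C)(C)/[CH:1]=[CH:8]/[S@:7](C)=[O:9]`. C1-H9 and C8-S7 form and O9-H9 breaks, all in the same step: the hydrogen H9 passes from O9 to C1 of the triple bond, and S7 attaches to the terminal carbon C8. The varied group is bonded to the carbon that carries the two methyl groups, and that carbon is bonded to C1. That carbon keeps all its bonds in the step, which leaves one atom between the group and C1 and two between the group and C8. What does a change at this position do to the barrier? How far does it reach into the bonds that are changing, and into the charges on the reacting atoms? Where does the step end in each member?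

For the energies, the level here is ωB97M-V/def2-TZVP//B3LYP-D3(BJ)/def2-SVP in the gas phase and the kind of energy electronic energy, save where another is named; a barrier is measured from the separated molecules. In the calculation, going from the propanoyl member to the trifluoromethoxy member lowers the barrier in electronic energy above the separated molecules at ωB97M-V/def2-TZVP//B3LYP-D3(BJ)/def2-SVP in the gas phase by 4.4 kcal/mol, from 15.4 kcal/mol to 11.0 kcal/mol.

Now the transition state of each member, where the charges are IAO charges and the bond orders are of Wiberg's kind, in the IAO basis, at B3LYP-D3(BJ)/def2-SVP. The bond to ask about next is C1-H9, the one that forms at the atom beside the group's carbon. The share of its change in bond order that C1-H9 has made at the transition state of the propanoyl member, 38%, is larger than that at the transition state of the trifluoromethoxy member, 30%. The same hydrogen is attached to O9 at the start, and the next question concerns O9-H9. The share of its change in bond order that O9-H9 has made at the transition state of the propanoyl member, 38%, is larger than that at the transition state of the trifluoromethoxy member, 31%. How do these two bonds stand to each other within each member? O9-H9 and C1-H9 are about equally far along at the transition state of the propanoyl member, and at the transition state of the trifluoromethoxy member, O9-H9 and C1-H9 are about equally far along. The other forming bond lies at the terminal carbon. At the transition state of the trifluoromethoxy member, C1-H9 is less advanced than C8-S7, and at the transition state of the trifluoromethoxy member, O9-H9 is less advanced than C8-S7. The two members are about the same in the share of its change in bond order that C8-S7 has made, the charge on C8, the charge on O9 and the charge on H9, all at the transition state.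

What of the charge on the atom that receives the hydrogen? The charge on C1 at the transition state of the trifluoromethoxy member, -0.21 e, is more negative than that at the transition state of the propanoyl member, -0.18 e. At the sulfur, the propanoyl member shows a charge of 0.63 e on S7 at the transition state of the propanoyl member, and the trifluoromethoxy member shows a charge of 0.65 e on S7 at the transition state of the trifluoromethoxy member.

Where the step ends is the remaining question. The reaction energy in electronic energy between the separate, relaxed molecules of the two sides at ωB97M-V/def2-TZVP//B3LYP-D3(BJ)/def2-SVP in the gas phase for the trifluoromethoxy member, -34.1 kcal/mol, is lower than that for the propanoyl member, -30.4 kcal/mol. Last comes the pair of barriers from the geometry method itself: the barrier in electronic energy above the separated molecules at B3LYP-D3(BJ)/def2-SVP in the gas phase for the propanoyl member, 8.6 kcal/mol, is higher than that for the trifluoromethoxy member, 5.4 kcal/mol.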